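Two bonds break and one forms in `CC(C)[C@:9]1([Se@:2](C)=[O:6])CCC[CH2:3]1>>CC(C)[C:9]1=[CH:3]CCC1.C[Se:2][OH:6]`: H3-C3 breaks, C9-Se2 breaks and H3-O6 forms. As drawn, from left to right, this step is a selenoxide syn elimination.

What does the reactant carry at its reacting atoms? The reactant `CC(C)[C@:9]1([Se@:2](C)=[O:6])CCC[CH2:3]1` is built on a five-membered carbon ring. The ring atom C9 carries an isopropyl group and Se2, and its ring neighbour C3 is a methylene carbon bearing H3. Se2 carries a methyl group and O6, drawn with a double bond to selenium. Se2 is drawn as a stereocentre; the stereo mark on C9 arises only from the atom labels.

Which atoms change partners? H3 passes from C3 to O6, and C3-C9 rises to a double bond.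

What are the two products? One is `CC(C)[C:9]1=[CH:3]CCC1`, a cyclopentene with the isopropyl group on C9 and one hydrogen on C3. The other is `C[Se:2][OH:6]`, in which Se2 carries the methyl group and a single bond to O6, and O6 carries the former H3.

The level is B3LYP-D3(BJ)/def2-SVP throughout, and the kind of energy is electronic; barriers are heights above the reactant at its lowest located minimum; nothing was optimised in a solvent model: the gas-phase geometries are kept, and the energy in such a model is computed on them as they are. For this step a barrier of 15.4 kcal/mol in the gas phase stands beside one of 16.6 kcal/mol in a conductor-like polarizable continuum model of toluene, and the shift is +1.2 kcal/mol. Among the steps counted for the class, 134 in all, this change of medium moves the barrier by +1.1 kcal/mol in the median; +0.4 kcal/mol to +1.5 kcal/mol covers eight of ten steps; this step belongs to those counted and lies within that span. For a further step that belongs to this class, the estimate of the barrier in the conductor-like model of toluene is the value in the gas phase plus 1.1 kcal/mol; that estimate has a margin of 0.7 kcal/mol, the span's greatest distance from the median; the margin is as wide as the shift scatters in the class and says nothing of a model's accuracy; with 0.7 kcal/mol of margin on 1.1 kcal/mol, eight cases of ten share the sign of the shift, while its size runs from +0.4 kcal/mol to +1.5 kcal/mol. For the step at hand, 15.4 kcal/mol plus 1.1 kcal/mol gives 16.5 kcal/mol; the calculation in the conductor-like model of toluene gives 16.6 kcal/mol, and that leaves 0.1 kcal/mol, inside the margin; the barrier in the gas phase, left as it is, lies 1.2 kcal/mol from the value computed in the conductor-like model of toluene. With the geometries unchanged, a better level, ωB97M-V/def2-TZVP, gives this step a gas-phase barrier of 23.9 kcal/mol.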